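What sits on the reacting atoms of this step, and which bonds change between its two sides? Begin with the groups as the drawing has them: `c1csc([CH:10]=[CH2:8])c1.Fc1cc(F)cc([C:7](=[O:9])[O:2][OH:1])c1>>c1csc([C@H:10]2[CH2:8][O:1]2)c1.Fc1cc(F)cc([C:7]([OH:9])=[O:2])c1`. As drawn, from left to right, this step is an epoxidation of an alkene by a peracid (the Prilezhaev reaction).

The alkene is `[CH2:8]=[CH:10]c1cccs1`, a thiophene ring with a vinyl group on one of the two ring carbons next to sulfur. C10 is the vinyl carbon attached to that ring carbon, and it carries one hydrogen. C8 is the methylene end of the double bond. The peracid is `[O:9]=[C:7]([O:2][OH:1])c1cc(F)cc(F)c1`, a benzene ring with a fluorine on each of the two positions meta to the ring carbon that bears C7. C7 has a double bond to O9 and a single bond to O2. O2 is joined to O1, and O1 carries H1, the one hydrogen of the peroxy end.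

Two molecules stand on the product side. The epoxide `c1csc([C@H:10]2[CH2:8][O:1]2)c1` has a three-membered ring of two carbons and one oxygen, with the thiophene ring attached to it. The ring oxygen is O1, and C10 is drawn there as a stereocentre with one configuration. The other product is `O=C(O)c1cc(F)cc(F)c1`, the carboxylic acid of the same difluorinated benzene ring.

Bond by bond, C8-O1 and C10-O1 are new and close the ring, and H1-O9 is new on the acid. O1-O2 breaks, and O1-H1 breaks. C8-C10 drops to a single bond. O2-C7 rises to a double bond, and C7-O9 drops to a single bond.

The comparison is of electronic energies in the gas phase; the two levels differ in how the energy is computed, not in the structures: the geometries are those of B3LYP-D3(BJ)/def2-SVP; by reaction energy is meant the difference between the separate, relaxed molecules of the two sides. The reaction energy of this step is -45.0 kcal/mol at B3LYP-D3(BJ)/def2-SVP, -42.6 kcal/mol at B3LYP-D3(BJ)/def2-TZVP: a shift of +2.4 kcal/mol. Among the 503 steps counted for this class, the shift has its median at +2.8 kcal/mol; +2.3 kcal/mol to +3.4 kcal/mol holds eight of ten; this step is among those counted and lies inside that span. As to a further step of the class, the class's rule gives that step's reaction energy at B3LYP-D3(BJ)/def2-TZVP as the one at B3LYP-D3(BJ)/def2-SVP plus 2.8 kcal/mol, usually to within 0.6 kcal/mol (how far that span reaches from its median); the margin is on the shift between the two levels alone, not on how accurate either level is. For this step the rule yields -45.0 kcal/mol plus 2.8 kcal/mol, that is -42.2 kcal/mol, where B3LYP-D3(BJ)/def2-TZVP gives -42.6 kcal/mol, 0.4 kcal/mol away, inside the margin.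

How often such an estimate holds was counted on some computed cases of the class; for further cases it may hold less often.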